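`Cl[C:9]([CH:5]=[C:6]=[O:4])=[O:10].C1COC([CH:8]=[O:7])O1>>Cl[C:9]1=[CH:5][C:6](=[O:4])[O:7][C@@H:8](C2OCCO2)[O:10]1`

`Cl[C:9]([CH:5]=[C:6]=[O:4])=[O:10].Fc1cc(F)cc([CH:8]=[O:7])c1>>Fc1cc(F)cc([C@@H:8]2[O:10][C:9](Cl)=[CH:5][C:6](=[O:4])[O:7]2)c1`

One class holds both reactions shown: taken from left to right as drawn, either one is a [4+2] cycloaddition of an alpha-oxoketene with a carbonyl compound to a 1,3-dioxin-4-one.

The 1,3-dioxolan-2-yl member and the 3,5-difluorophenyl member start from the same ketene, `O=C=CC(=O)Cl`, and both make and change the same bonds. On the left-hand side, that ketene stands beside an aldehyde: `O=CC1OCCO1` in the 1,3-dioxolan-2-yl member and `O=Cc1cc(F)cc(F)c1` in the 3,5-difluorophenyl member. On the right-hand side of each reaction there is one molecule, built on a ring of six atoms: `O=C1C=C(Cl)O[C@H](C2OCCO2)O1` for the 1,3-dioxolan-2-yl member and `O=C1C=C(Cl)O[C@@H](c2cc(F)cc(F)c2)O1` for the 3,5-difluorophenyl member.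

Reading around that ring gives C9, C5, C6, O7, C8 and O10. The right-hand side has two bonds that the left-hand side lacks: O10-C8 forms, and so does C6-O7. No pair of atoms joined on the left-hand side comes apart on the right-hand side. C8-O7 drops to a single bond, as do O10-C9 and C5-C6, and C9-C5 rises to a double bond.

The one changed group stands directly on C8, an atom whose bonds change, on both sides of the reaction. On the left-hand side, C8 is the aldehyde carbon. On the right-hand side, C8 is the ring carbon between O7 and O10. In the 1,3-dioxolan-2-yl member, C8 carries the dioxolane carbon that holds both dioxolane oxygens, and these oxygens stand two bonds from C8. In the 3,5-difluorophenyl member, C8 carries a benzene ring, and its two fluorine atoms stand four bonds from C8.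

Right-hand side less left-hand side, taken between the separate, relaxed molecules of the two sides: that is either member's reaction energy; structures are not part of the comparison: reactants and products are those optimised at B3LYP-D3(BJ)/def2-SVP for both levels; reaction energies are ranked with their signs, the more negative being the lower, and not ranked at 1.0 kcal/mol or less apart; what is compared throughout is the electronic reaction energy in the gas phase.

At M06-2X/def2-TZVP the reaction energy of the 1,3-dioxolan-2-yl member is -27.7 kcal/mol and that of the 3,5-difluorophenyl member -20.0 kcal/mol: a difference of 7.7 kcal/mol, and the 1,3-dioxolan-2-yl member lies lower.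

The 1,3-dioxolan-2-yl member has a reaction energy of -25.4 kcal/mol at ωB97M-V/def2-TZVP, the 3,5-difluorophenyl member one of -18.2 kcal/mol: the 1,3-dioxolan-2-yl member is lower in reaction energy by 7.2 kcal/mol.

On paper, the 3,5-difluorophenyl member's reaction forwards and the 1,3-dioxolan-2-yl member's backwards add up to an exchange, whose energy is the 3,5-difluorophenyl member's reaction energy less the 1,3-dioxolan-2-yl member's.

Putting ωB97M-V/def2-TZVP in place of M06-2X/def2-TZVP shifts the 1,3-dioxolan-2-yl member's reaction energy by +2.3 kcal/mol and the 3,5-difluorophenyl member's by +1.8 kcal/mol: the difference goes from +7.7 kcal/mol to +7.2 kcal/mol, a change of 0.5 kcal/mol.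

The count for this class covers 824 pairs built from 468 reactions: a reaction energy shifts by 1.9 kcal/mol in the median, a difference by 0.3 kcal/mol (sizes only); eight in ten differences change by 0.5 kcal/mol at most; a lower member is named at M06-2X/def2-TZVP in 567 pairs; at ωB97M-V/def2-TZVP that member stays lower in 527, gives way in none, and the call is too close in 40; that count includes this pair.

For a pair of the class that was not counted, take the difference at ωB97M-V/def2-TZVP to be its value at M06-2X/def2-TZVP: within 0.5 kcal/mol of that value eight times out of ten; in 527 of the 567 ranked pairs the lower member stays the same; one reaction energy alone shifts by 1.9 kcal/mol in the median, at least double the 0.3 kcal/mol of a difference; the 0.5 kcal/mol reflects how the differences scatter, not how accurate either level is.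

In this pair the difference changes by 0.5 kcal/mol, within the rule's 0.5 kcal/mol; at M06-2X/def2-TZVP as at ωB97M-V/def2-TZVP, the lower reaction energy belongs to the 1,3-dioxolan-2-yl member.

How often such an estimate holds was counted on some computed cases of the class; for further cases it may hold less often.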